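`O=c1o[cH:7][cH:5][cH:8][c:4]1C(F)(F)F.CC(C)(C)[C:2]#[CH:6]>>CC(C)(C)[C:2]1=[CH:6][C@H:7]2OC(=O)[C@:4]1(C(F)(F)F)[CH:8]=[CH:5]2`

`O=c1o[cH:7][cH:5][cH:8][c:4]1C(F)(F)F.CS[C:2]#[CH:6]>>CS[C:2]1=[CH:6][C@H:7]2OC(=O)[C@:4]1(C(F)(F)F)[CH:8]=[CH:5]2`

The two reactions drawn here belong to one class: read from left to right, each is a Diels-Alder reaction of a 2-pyrone with an alkyne.

One group separates the two drawings: the tert-butyl member carries a tert-butyl group on C2 of the alkyne, and the methylthio member carries a methylthio group there, attached through its sulfur. The pyrone partner is identical in both. It is a six-membered ring holding one oxygen and a carbonyl group. Going round from the ring oxygen, the carbons read C7, C5, C8, C4, and then the carbonyl carbon. C4 bears a trifluoromethyl group, and C7 bears a hydrogen and is bonded to the ring oxygen. The alkyne partner is terminal in both members: C6 is its end carbon, with a hydrogen on it, and C2 is the carbon bearing the changed group.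

Two new bonds form, C4-C2 and C7-C6, and no bond breaks as drawn. C2-C6 goes from a triple to a double bond. C4-C8 and C5-C7 drop to single bonds, and C8-C5 rises to a double bond. The changed group therefore sits directly on an atom that gains a bond, C2.

Each product is a bridged bicyclic lactone with C4 and C7 as its bridgeheads. The ester link of the pyrone stays in place as one bridge, C8-C5 forms a second and C2-C6 a third. C4 ends up bonded to four carbons, and the changed group stands on the alkene carbon attached to it.

Both members' barriers are counted from the separated molecules; a gap is called only where it is larger than 1.0 kcal/mol; one set of geometries, from B3LYP-D3(BJ)/def2-SVP, serves both levels; every barrier below is an electronic energy in the gas phase.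

At M06-2X/def2-TZVP one finds a barrier of 26.5 kcal/mol for the tert-butyl member and of 22.9 kcal/mol for the methylthio member; the gap is 3.6 kcal/mol, and the lower barrier is the methylthio member's.

The tert-butyl member comes to a barrier of 26.0 kcal/mol at ωB97M-V/def2-TZVP, the methylthio member to one of 23.2 kcal/mol: the two lie 2.8 kcal/mol apart, and the methylthio member has the lower barrier.

With the change of level the tert-butyl member's barrier moves by -0.5 kcal/mol and the methylthio member's by +0.3 kcal/mol: the gap (the methylthio member's barrier less the tert-butyl member's) goes from -3.6 kcal/mol to -2.8 kcal/mol and so moves by 0.8 kcal/mol.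

With 533 pairs of 315 reactions of this class counted, a gap moves by 0.3 kcal/mol in the median where a barrier moves by 0.5 kcal/mol (sizes alone), and by 0.6 kcal/mol or less in eight pairs of ten; where the gap is called at M06-2X/def2-TZVP, in 319 pairs, the order holds at ωB97M-V/def2-TZVP in 273, turns in none and is too close to call in 46; this pair is one of those counted.

Where a further pair of the class comes in, the gap at M06-2X/def2-TZVP stands for the gap at ωB97M-V/def2-TZVP, give or take 0.6 kcal/mol in eight cases of ten; the barriers themselves move somewhat further: 0.5 kcal/mol in the median against 0.3 kcal/mol, less than twice as far; the 0.6 kcal/mol comes from the spread of the gaps' moves and says nothing of the error of either level.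

For this pair the gap's move is 0.8 kcal/mol: beyond the 0.6 kcal/mol that covers eight cases of ten; the order of the two holds, with the methylthio member the lower at M06-2X/def2-TZVP as at ωB97M-V/def2-TZVP.

How often such an estimate holds was counted on some computed cases of the class; for further cases it may hold less often.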